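Same two starting structures on both paths: `O=[C:6]=[CH:8]Cl` and `c1ccc(CC[CH:4]=[O:1])cc1`. What differs is the end point: the cis lactone path goes to `O=[C:6]1[C@H:8](Cl)[C@H:4](CCc2ccccc2)[O:1]1`, the trans lactone path to `O=[C:6]1[C@H:8](Cl)[C@@H:4](CCc2ccccc2)[O:1]1`. As drawn, the two products differ in the configuration at C4, and the bonds that change carry the same labels on both paths.

Getting the labels straight. C6 is the central carbon of the chlorinated molecule, double-bonded to its own oxygen and to C8, and C8 carries the chlorine and one hydrogen. C4 is the carbonyl carbon of the other molecule, double-bonded to O1, and it carries the chain that ends in the phenyl ring. Two bonds form: C8-C4 and C6-O1. C8-C6 drops to a single bond, and C4-O1 drops to a single bond. The drawn product has a four-membered ring. Going round it, the atoms run C6, C8, C4, O1 and back to C6. The chlorine stays on C8, the chain stays on C4, and the oxygen on C6 stays outside the ring as the carbonyl oxygen of the lactone.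

Open questions for later me: how far has C6-O1 come at each transition state, how high is each barrier, and what separates the two transition states?

Start with the saddle points. By bond order is meant the Wiberg bond order in the IAO basis, by charge the IAO charge, at B3LYP-D3(BJ)/def2-SVP. For their place along the reaction, the transition state is early in both paths. Now the ring bond to oxygen, one path at a time. Here C6-O1 has made 41% of its change in bond order at the transition state of the cis lactone path. On the other path, C6-O1 has made 51% of its change in bond order at the transition state of the trans lactone path.

On to the energies. What follows is electronic energy at ωB97M-V/def2-TZVP on geometries from B3LYP-D3(BJ)/def2-SVP in the gas phase wherever nothing else is named, with each barrier counted from the separated molecules. Both paths start from the same pair of molecules, and for the two barriers the calculation has this: going from the cis lactone path to the trans lactone path lowers the barrier in electronic energy above the separated molecules at ωB97M-V/def2-TZVP//B3LYP-D3(BJ)/def2-SVP in the gas phase by 1.8 kcal/mol, from 17.6 kcal/mol to 15.8 kcal/mol. The trans lactone path is favoured over the cis lactone path, of the paths computed. Beside that pair stands the one from the geometry calculation: the barrier in electronic energy above the separated molecules at B3LYP-D3(BJ)/def2-SVP in the gas phase on the cis lactone path, 12.7 kcal/mol, is higher than that on the trans lactone path, 10.4 kcal/mol. Turning to the two products, the reaction energy in electronic energy between the separate, relaxed molecules of the two sides at ωB97M-V/def2-TZVP//B3LYP-D3(BJ)/def2-SVP in the gas phase on the cis lactone path, -39.0 kcal/mol, and that on the trans lactone path, -39.4 kcal/mol, are about the same.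

What separates the transition states, then? A lot is shared: the two paths are about the same in the share of its change in bond order that C8-C4 has made, the charge on C8, the charge on C6 and the charge on C4, all at the transition state. The atom to look at next is O1, the carbonyl oxygen that ends up in the ring. For this atom, the charge on O1 at the transition state of the trans lactone path, -0.32 e, is more positive than that at the transition state of the cis lactone path, -0.39 e.

Back to C6-O1 and its share of change in bond order at the two transition states: does the barrier go along with that share?

In this pair the lower barrier in electronic energy above the separated molecules at ωB97M-V/def2-TZVP//B3LYP-D3(BJ)/def2-SVP in the gas phase goes with the larger share of its change in bond order that C6-O1 has made at the transition state.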